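`COc1ccccc1[N+:6]([BH3-:1])=[CH2:4]`

Notes to self, so I can rebuild this step later. Nitrogen N6 carries three things: an aryl ring with a methoxy group ortho to it, boron B1, and the methylene carbon C4, drawn double-bonded to N6. B1 holds three hydrogens, one of them H1. The formal charges are plus on N6 and minus on B1. Drawn out, the reaction is `COc1ccccc1[N+:6]([BH3-:1])=[CH2:4]>>COc1ccccc1[N:6]([BH2:1])[CH3:4]`. The step drawn here, read from left to right, is a hydride shift from boron to carbon in the Lewis adduct of a borane and an imine. The step starts from the Lewis adduct of the borane and the imine, and the B-N bond stays; the saddle point and the path are computed here for that adduct alone, in the gas phase.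

Reading the two sides against each other: H1 starts on B1 and ends on C4. H1-C4 forms, B1-H1 breaks, and C4-N6 drops to a single bond. The aryl ring and its methoxy group are drawn the same on both sides.

Two things are open. How high is the saddle point between these two minima? And how far does that number differ from level to level? The saddle point and the minima on both sides were optimised at B3LYP-D3(BJ)/def2-SVP; each other level here is a single point on those geometries. Energies are given in electronic energy at B3LYP-D3(BJ)/def2-SVP in the gas phase and a barrier is counted from the reactant at its lowest located minimum, unless something else is named.

The calculation gives a barrier of 27.0 kcal/mol at B3LYP-D3(BJ)/def2-SVP in the gas phase, in electronic energy, above the reactant at its lowest located minimum. For the whole step there is a reaction energy of -31.8 kcal/mol at B3LYP-D3(BJ)/def2-SVP in the gas phase, in electronic energy, between the reactant and the product, each at its lowest located minimum.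

Now the single points. What does PBE0-D3(BJ)/def2-TZVP make of this saddle point, with a different functional and a different basis set? The climb comes out as a barrier of 25.2 kcal/mol at PBE0-D3(BJ)/def2-TZVP//B3LYP-D3(BJ)/def2-SVP in the gas phase, in electronic energy, above the reactant at its lowest located minimum. From B3LYP-D3(BJ)/def2-SVP to PBE0-D3(BJ)/def2-TZVP//B3LYP-D3(BJ)/def2-SVP the barrier, counted from the reactant at its lowest located minimum, falls by 1.8 kcal/mol; both barriers are in electronic energy in the gas phase. The whole step carries a reaction energy of -31.6 kcal/mol at PBE0-D3(BJ)/def2-TZVP//B3LYP-D3(BJ)/def2-SVP in the gas phase, in electronic energy, between the reactant and the product, each at its lowest located minimum.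

Then ωB97X-D/6-311+G(d,p), again with its own functional and basis set: what comes out there? This single point yields a barrier of 27.0 kcal/mol at ωB97X-D/6-311+G(d,p)//B3LYP-D3(BJ)/def2-SVP in the gas phase, in electronic energy, above the reactant at its lowest located minimum. Across the whole step stands a reaction energy of -33.7 kcal/mol at ωB97X-D/6-311+G(d,p)//B3LYP-D3(BJ)/def2-SVP in the gas phase, in electronic energy, between the reactant and the product, each at its lowest located minimum. From B3LYP-D3(BJ)/def2-SVP to ωB97X-D/6-311+G(d,p)//B3LYP-D3(BJ)/def2-SVP the barrier, counted from the reactant at its lowest located minimum, moves by 0.0 kcal/mol: the two values count as about the same; both barriers are in electronic energy in the gas phase.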